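Which bonds have to be made and which broken in this reaction? Here it is, with the reacting atoms labelled: `C/[CH:7]=[CH:6]/[CH-:2][N+:4]#[C:3]C(F)(F)F>>C[C@H:7]1[CH:6]=[CH:2][N:4]=[C:3]1C(F)(F)F`. The step drawn here, read from left to right, is a 1,5-electrocyclisation of a C-vinyl nitrile ylide.

Read the left side with me. You have an open chain: a methyl group on C7, a double bond drawn trans between C7 and C6, then C6 joined to C2. C2 carries one hydrogen and the formal negative charge. C2 is bonded to N4, which carries the formal positive charge, and N4 is joined by a triple bond to C3, the carbon that bears the trifluoromethyl group.

On the right you find a neutral five-membered ring made of C7, C6, C2, N4 and C3. What is new? C3-C7 forms, and this bond closes the ring. C6-C7 drops to a single bond, and C2-C6 rises to a double bond. Is any bond lost outright? None is: every atom keeps its partners. The link between N4 and C3 is drawn as a double bond in the ring. And what does C7 carry on the right? Its methyl group, one hydrogen, C6 and C3, which makes it a stereocentre, drawn with one configuration.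

All energies are electronic energies in the gas phase; the geometries come from B3LYP-D3(BJ)/def2-SVP and stay the same at both levels; each reaction energy is taken between the reactant and the product, each at its lowest located minimum. This step's reaction energy reads -39.5 kcal/mol at B3LYP-D3(BJ)/def2-SVP and -47.2 kcal/mol at ωB97M-V/def2-TZVP: the reaction energy shifts by -7.7 kcal/mol. Over 145 counted steps of this class, shifts run from -9.8 kcal/mol to -7.4 kcal/mol in eight cases of ten, with a median of -8.9 kcal/mol; this step is among those counted and lies inside that span. As to a further step of the class, its reaction energy at B3LYP-D3(BJ)/def2-SVP less 8.9 kcal/mol stands for the one at ωB97M-V/def2-TZVP, usually to within 1.5 kcal/mol, as far as that span reaches from the median; the margin tells how well the one level can stand in for the other in this class, not how accurate either is. On this step: -39.5 kcal/mol less 8.9 kcal/mol gives -48.4 kcal/mol; at ωB97M-V/def2-TZVP the calculation gives -47.2 kcal/mol, a gap of 1.2 kcal/mol, inside the margin; if the 8.9 kcal/mol is left out, the gap comes to 7.7 kcal/mol.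

How often such an estimate holds was counted on some computed cases of the class; for further cases it may hold less often.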